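The bonds to be made and broken in `C[N+:5](C)([C@@H:1](CCCC#N)[CH3:8])[O-:2]>>N#CCCC[CH:1]=[CH2:8].C[N:5](C)[OH:2]` are H8-O2, which forms, and H8-C8 and C1-N5, which break. The step drawn here, read from left to right, is a Cope elimination. The reactant, `[CH3:8][C@H:1](CCCC#N)[N+:5](C)(C)[O-:2]`, is one neutral molecule with formal charges on two adjacent atoms: N5 carries the plus charge, and O2, bonded only to N5, carries the minus charge. Besides O2 and C1, N5 bears two methyl groups. C1 is a stereocentre as drawn; it bears one hydrogen, the methyl carbon C8, and a chain of three methylene groups that ends in a cyano group. H8 is one of the three hydrogens on C8. The product side holds two separate molecules. One is `[CH2:8]=[CH:1]CCCC#N`, a terminal alkene with the cyano group at the other end of its chain. C1 and C8 are its two alkene carbons, and C8-C1 rises to a double bond. C8 is a methylene end, and C1 bears one hydrogen. The other is `C[N:5](C)[OH:2]`, a hydroxylamine in which H8 has passed from C8 to O2, and neither N5 nor O2 bears a formal charge. Both levels are run on one set of geometries, from B3LYP-D3(BJ)/def2-SVP; reaction energies are differences between the separate, relaxed molecules of the two sides; electronic energies in the gas phase are used throughout. For this step the calculation gives a reaction energy of -0.6 kcal/mol at B3LYP/def2-SVP and of 7.4 kcal/mol at B3LYP-D3(BJ)/def2-SVP: the reaction energy shifts by +8.0 kcal/mol; the reaction energy's sign turns between the two levels. For this class (81 counted steps), the shift has a median of +8.3 kcal/mol, eight of ten from +6.8 kcal/mol to +10.5 kcal/mol; this step is among those counted and lies inside that span. With a further step of this class in hand, the estimate of the reaction energy at B3LYP-D3(BJ)/def2-SVP is the value at B3LYP/def2-SVP plus 8.3 kcal/mol, allowing 2.2 kcal/mol, as far as that span reaches from the median; it is the shift's spread that the margin measures: how near either level comes to the true value is another matter. On this step: -0.6 kcal/mol plus 8.3 kcal/mol gives 7.7 kcal/mol; the calculation at B3LYP-D3(BJ)/def2-SVP has 7.4 kcal/mol; the difference, 0.3 kcal/mol, is inside the margin; without the median shift the two values lie 8.0 kcal/mol apart.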